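What is the barrier of this step, and on what does its value depend when one saddle point can be quoted in several ways? The reaction as drawn is `CN(C)C(=O)[C@@H:8](C)[CH2:2][O:6][CH:5]=[O:1]>>CN(C)C(=O)[C:8](C)=[CH2:2].[O:6]=[CH:5][OH:1]`, in which C8 carries H8, a methyl group and the dimethylamide carbonyl group, and its neighbour C2 is a methylene carbon bound to O6 of the formate group. As drawn, from left to right, this step is an ester pyrolysis (syn elimination of an acid from a carboxylic or carbonic ester). H8-O1 forms, while H8-C8 and C2-O6 break; C8-C2 rises to a double bond, O6-C5 rises to a double bond and C5-O1 drops to a single bond. At the transition state the reacting atoms form a ring of six atoms.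

The forecaster reasoned that the amide carbonyl on C8 should make H8 more acidic and so lower the barrier somewhat. It expected the primary carbon C2 to offer little carbocation-like stabilization. It reasoned that the small hydrogen on C5 and a fair proton acceptor at O1 should make the formate reactive. The forecaster judged that the bond changes alone would roughly cancel in electronic energy. It expected conjugation of the new alkene with the amide carbonyl and the stability of formic acid to leave the product side above the reactant side, but these reasons were mistaken, since both lower the product side rather than raise it.

For the numbers that follow, unless something else is named, an energy here is an electronic energy at ωB97M-V/def2-TZVP on geometries from B3LYP-D3(BJ)/def2-SVP in the gas phase, and a barrier is counted from the reactant at its lowest located minimum. The calculation finds a barrier of 53.1 kcal/mol in electronic energy above the reactant at its lowest located minimum at ωB97M-V/def2-TZVP//B3LYP-D3(BJ)/def2-SVP in the gas phase. The blind forecast of 43.0 kcal/mol for the barrier in electronic energy above the reactant at its lowest located minimum at ωB97M-V/def2-TZVP//B3LYP-D3(BJ)/def2-SVP in the gas phase lies 10.1 kcal/mol under the calculated value.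

The first stop on the way through the kinds of energy is a barrier of 47.9 kcal/mol in electronic energy with zero-point energy above the reactant at its lowest located minimum at ωB97M-V/def2-TZVP//B3LYP-D3(BJ)/def2-SVP in the gas phase. The enthalpy of activation is the enthalpy difference between the saddle point and the reactant, which adds the zero-point and thermal terms to the electronic energy difference. Next stands a barrier of 48.1 kcal/mol in enthalpy above the reactant at its lowest located minimum at ωB97M-V/def2-TZVP//B3LYP-D3(BJ)/def2-SVP in the gas phase. Free energy then brings a barrier of 47.8 kcal/mol in free energy (harmonic, 1 atm) above the reactant at its lowest located minimum at ωB97M-V/def2-TZVP//B3LYP-D3(BJ)/def2-SVP in the gas phase. Treating the low modes after Grimme gives a barrier of 47.7 kcal/mol in free energy (low modes after Grimme, 1 atm) above the reactant at its lowest located minimum at ωB97M-V/def2-TZVP//B3LYP-D3(BJ)/def2-SVP in the gas phase. The change of standard state brings a barrier of 47.8 kcal/mol in free energy (harmonic, 1 M) above the reactant at its lowest located minimum at ωB97M-V/def2-TZVP//B3LYP-D3(BJ)/def2-SVP in the gas phase and, with the Grimme treatment, a barrier of 47.7 kcal/mol in free energy (low modes after Grimme, 1 M) above the reactant at its lowest located minimum at ωB97M-V/def2-TZVP//B3LYP-D3(BJ)/def2-SVP in the gas phase.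

Back in electronic energy, the count from the other starting point yields a barrier of 53.1 kcal/mol in electronic energy above the minimum at the reactant end of the path at ωB97M-V/def2-TZVP//B3LYP-D3(BJ)/def2-SVP in the gas phase.

The path ends with a reaction energy in electronic energy between the minima at the two ends of the path at ωB97M-V/def2-TZVP//B3LYP-D3(BJ)/def2-SVP in the gas phase that comes to 12.8 kcal/mol. Its two ends also show a reaction energy in electronic energy between the minima at the two ends of the path at B3LYP-D3(BJ)/def2-SVP in the gas phase that comes to 12.4 kcal/mol. Full separation brings a reaction energy in electronic energy between the separate, relaxed molecules of the two sides at ωB97M-V/def2-TZVP//B3LYP-D3(BJ)/def2-SVP in the gas phase that comes to 18.0 kcal/mol. The blind forecast of 8.0 kcal/mol for the reaction energy in electronic energy between the separate, relaxed molecules of the two sides at ωB97M-V/def2-TZVP//B3LYP-D3(BJ)/def2-SVP in the gas phase lies 10.0 kcal/mol under the calculated value.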